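A: The problem as it is set. Take the step `C[C:1](N[C:5]1([OH:3])N[C:7]1(C)C)=[O:6]>>C[C:1]1([OH:6])N[C:5](=[O:3])N[C:7]1(C)C`. How high is the barrier, and where does the transition state stand between the two sides? Barriers are counted from the reactant as the data set optimised it on its own; unless something else is named they are given in electronic energy, in the gas phase, at B3LYP-D3/TZVP. Bond orders and charges are ours, at B3LYP-D3(BJ)/def2-SVP on the geometries of the RGD1 data set; the energies are that set's own, at B3LYP-D3/TZVP; the set assigned the saddle point to this reaction with a trained classifier, and it reports no path followed from it at a DFT level.

B: Read the structures for me, please.

A: The reactant is `C[C:1](=[O:6])N[C:5]1([OH:3])N[C:7]1(C)C`. A three-membered ring holds C5, C7 and a nitrogen atom. C5 bears the hydroxyl group, O3 with H3, and also the nitrogen atom of an acetamide group, whose carbonyl is C1 with O6. C7 bears two methyl groups. The product `C[C:7]1(C)N[C:5](=[O:3])N[C:1]1(C)[OH:6]` is a five-membered ring in which C5 is a carbonyl carbon between two nitrogen atoms and C1 carries a methyl group and a hydroxyl group.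

B: Which bonds, then?

A: C7-C5 breaks and C1-C7 forms, so the small ring becomes a five-membered one. O3-H3 breaks and O6-H3 forms. The reacting atoms make a ring of six at the transition state.

B: What would one expect from the drawing alone?

A: The forecaster reasoned that the two methyl groups on C7 would help it carry positive charge while hampering the approach of C1, so that the new carbon-carbon bond should still be long. The forecaster pictured the six-membered arrangement as comfortable for the proton, so it expected H3 to sit roughly between the two oxygen atoms and the old bond to oxygen to be stretched. For the energy, the forecaster argued that exchanging two carbon-carbon bonds and moving a proton unassisted should be costly, and it expected the opening of the small ring and the new carbonyl at C5 to ease that cost.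

B: Then the geometry.

A: The calculation gives 2.54 Å for C1-C7 and 1.12 Å for O6-H3 and 1.80 Å for C7-C5 and 1.36 Å for O3-H3 at the transition state. On the carbon-carbon contact: the forecast of 2.20 Å for C1-C7 is 0.34 Å shorter than the calculated value. On the proton: the forecast of 1.25 Å for O3-H3 is 0.11 Å shorter than the calculated value and counts as a hit.

B: How far has each bond changed? Define your measures.

A: A word on them: charges are IAO charges and bond orders are Wiberg bond orders in the IAO basis, at B3LYP-D3(BJ)/def2-SVP on the data set's geometries. For the two bonds of the proton, O3-H3 has made 61% of its change in bond order at the transition state, and O6-H3 has made 61% of its change in bond order. For the carbon skeleton, C7-C5 has made 47% of its change in bond order, and C1-C7 has made 24% of its change in bond order.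

B: Proton against new carbon-carbon bond?

A: O3-H3 is further along than C1-C7 at the transition state. The two carbonyl positions show a C5-O3 bond order of 1.34 at the transition state and a C1-O6 bond order of 1.35.

B: And the position overall?

A: On average the four forming and breaking bonds stand at 48% of their change in bond order, and the saddle point is central.

B: Does C7 carry charge there?

A: The calculation gives a charge of 0.06 e on C7 at the transition state, beside a charge of 0.44 e on C5 and a charge of 0.40 e on C1.

B: Now the height.

A: The calculation gives a barrier of 62.7 kcal/mol in electronic energy at B3LYP-D3/TZVP in the gas phase (above the reactant as the data set optimised it on its own). On this height: the blind forecast of 38.0 kcal/mol for the barrier in electronic energy at B3LYP-D3/TZVP in the gas phase (above the reactant as the data set optimised it on its own) lies 24.7 kcal/mol under the calculated value.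

B: And the two sides against each other?

A: The calculation gives a reaction energy in electronic energy at B3LYP-D3/TZVP in the gas phase (between the molecules of the two sides, each as the data set optimised it on its own) that comes to -27.8 kcal/mol. For the way back it gives a reverse barrier in electronic energy at B3LYP-D3/TZVP in the gas phase (above the product as the data set optimised it on its own) that comes to 90.5 kcal/mol.

The answer: a barrier of 62.7 kcal/mol in electronic energy at B3LYP-D3/TZVP in the gas phase (above the reactant as the data set optimised it on its own); a central transition state.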